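Which bonds are made and broken between the labelled atoms in `c1ccc([C:6]#[N+:4][S-:5])cc1.FC(F)(F)OC[C:1]#[CH:7]>>FC(F)(F)OC[c:1]1[c:6](-c2ccccc2)[n:4][s:5][cH:7]1`, what sits at those atoms, and where does the computed barrier of this step stand in its class? The step drawn here, read from left to right, is a 1,3-dipolar cycloaddition of a nitrile sulfide to an alkyne. Two bonds have to be made, C6-C1 and S5-C7, and no bond is drawn as breaking outright. The nitrile sulfide `[S-:5][N+:4]#[C:6]c1ccccc1` carries a phenyl ring on C6; C6 is triply bonded to N4, which bears a formal positive charge, and N4 is singly bonded to S5, which bears a formal negative charge. N4 and S5 carry no substituent. The alkyne `[CH:7]#[C:1]COC(F)(F)F` has its triple bond between C1 and C7: C7 is the terminal carbon and carries a hydrogen, and C1 carries a methylene group whose oxygen holds the trifluoromethyl group. C6, the carbon end of the nitrile sulfide, meets C1, the substituted alkyne carbon, while S5 meets C7, the carbon with the hydrogen. The product `FC(F)(F)OC[c:1]1[cH:7][s:5][n:4][c:6]1-c1ccccc1` is an isothiazole, a five-membered ring running C1, C6, N4, S5, C7 and back to C1. Neither N4 nor S5 bears a formal charge in it. C6-N4 and C1-C7, each triple in the reactants, are drawn as bonds of that ring. The barriers told here are electronic energies, all at B3LYP-D3(BJ)/def2-SVP; a solvent model enters by single points alone, on the geometries optimised in the gas phase; every barrier is taken from the separated molecules. For this step a barrier of 6.1 kcal/mol in the gas phase stands beside one of 8.6 kcal/mol in a conductor-like polarizable continuum model of acetonitrile; that makes a shift of +2.5 kcal/mol. Taking the 413 counted steps of the class together, the median shift of the barrier is +2.5 kcal/mol; eight of ten lie between +1.9 kcal/mol and +3.8 kcal/mol; this step, itself counted, lies within that span. As for a further step of this class, the barrier in the conductor-like model of acetonitrile is estimated as the one in the gas phase plus 2.5 kcal/mol, plus or minus 1.3 kcal/mol (so far does the span reach from its median); the margin takes up the spread of the shift: how near a continuum model comes to a real solvent is another matter; the margin of this class is larger than half of its median shift (1.3 kcal/mol against 2.5 kcal/mol): in eight of ten counted steps the barrier shifts the same way, by +1.9 kcal/mol at one end and +3.8 kcal/mol at the other. Put to this step, the rule gives 6.1 kcal/mol plus 2.5 kcal/mol, or 8.6 kcal/mol: to the tenth the barrier computed in the conductor-like model of acetonitrile; with nothing added the gap would be 2.5 kcal/mol.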